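Exam question: in the step `[CH3:4][OH:7].CC(C)(c1ccco1)[CH:8]=[O:9]>>[CH2:4]=[O:7].CC(C)(c1ccco1)[CH2:8][OH:9]`, which bonds change between which named atoms, and what does the calculation give for its barrier?

Answer: two molecules stand on the left. The alcohol `[CH3:4][OH:7]` has a hydroxyl group on C4, and C4 carries three hydrogens, of which H4 is the one that moves; O7 of that hydroxyl group carries H7. The aldehyde `CC(C)([CH:8]=[O:9])c1ccco1` has its carbonyl carbon C8 doubly bonded to O9 and carrying one hydrogen. Next to C8 stands a quaternary carbon, whose other substituents are two methyl groups and a furan ring. That carbon is joined to the ring position next to the ring oxygen. The furan ring has five ring atoms, four carbons and one oxygen. The step drawn here, read from left to right, is an uncatalysed transfer of two hydrogens from an alcohol to a carbonyl group.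

The alcohol gives up the two hydrogens, and the aldehyde takes them up. Two bonds break: H4-C4 on the carbon of the alcohol and O7-H7 on its oxygen. Two bonds form: H4-C8 on the carbonyl carbon and H7-O9 on the carbonyl oxygen. H4 passes from carbon to carbon, from C4 to C8, and H7 passes from oxygen to oxygen, from O7 to O9. C4-O7 rises to a double bond and C8-O9 drops to a single bond. The products are `[CH2:4]=[O:7]`, where C4 bears two hydrogens and O7 none, and `CC(C)([CH2:8][OH:9])c1ccco1`, where C8 bears two hydrogens, the former H4 among them, and O9 bears the former H7 as a new hydroxyl group.

Barriers from the separated molecules, in electronic energy, in the gas phase, on geometries optimised at B3LYP-D3(BJ)/def2-SVP. From B3LYP-D3(BJ)/def2-SVP to B3LYP-D3(BJ)/def2-TZVP this step's barrier goes from 20.3 kcal/mol to 25.6 kcal/mol: by +5.3 kcal/mol. In its class, 92 steps computed alike, the same change comes to +5.5 kcal/mol in the median and to between +4.6 kcal/mol and +6.2 kcal/mol in eight of ten: this step lies inside that span. For a next step of this class computed alike: add the class's median to the barrier at B3LYP-D3(BJ)/def2-SVP and allow for 0.9 kcal/mol: in eight of ten or more of these steps the sum lay that near the barrier at B3LYP-D3(BJ)/def2-TZVP. On this step itself 20.3 kcal/mol with the median added gives 25.8 kcal/mol, 0.2 kcal/mol from the 25.6 kcal/mol at B3LYP-D3(BJ)/def2-TZVP: within that allowance; without the median added the miss is 5.3 kcal/mol; this step is one of the 92 steps counted.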